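I look at `C[CH:7]=[CH2:5]` and `C[CH2:9][O:8][CH:1]=O` and retell what a forecaster thought on seeing them. The forecaster pictured six atoms in one cyclic array, with six electrons shared among them. It reasoned that the alkene, the ester's carbon-oxygen single bond and the carbon-hydrogen bond next to the ester oxygen would all take part.

I fix the bookkeeping for myself before going on. In the reactants H9 sits on C9, and C1 is bonded to O8. In the products, `C[CH:9]=[O:8]` and `C[CH:7]([CH:1]=O)[CH3:5]`, the former H9 sits on C5 and C1 is bonded to C7. So C5-H9 forms and C7-C1 forms. H9-C9 breaks and C1-O8 breaks. The reacting atoms make a ring of six at the saddle point.

Now the forecaster's argument on the height. The forecaster reasoned that two strong sigma bonds would have to weaken while the alkene pi bond is given up as well. It thought that the new carbon-carbon bond and the new carbonyl group would pay this back. The barrier should therefore be high, in the forecaster's view, of the kind that goes with neutral fragmentations of esters.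

Next, the look of the saddle point. The forecaster judged bond making and bond breaking to be balanced, and from that balance it expected a central transition state. It expected the ester's carbon-oxygen bond to be strongly stretched there. It pictured the hydrogen about equally distant from its two carbon atoms, so the new bond to the terminal alkene carbon should be clearly stretched beyond a normal bond of that kind.

That is the whole forecast. I turn to the calculation.

The energies are electronic energies at B3LYP-D3/TZVP in the gas phase, each side as the set optimised it, each molecule on its own: the energies and the saddle point come from the RGD1 data set, which assigned the saddle point to this reaction with a trained classifier and reports no path followed from it at a DFT level. Ours are the bond orders (Wiberg, IAO basis) and the IAO charges, at B3LYP-D3(BJ)/def2-SVP on the set's geometries.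

I take the hydrogen first. The optimised saddle point has C5-H9 measuring 1.24 Å at the transition state, with H9-C9 measuring 1.51 Å. On that new bond to hydrogen: the forecast of 1.40 Å for C5-H9 was 0.16 Å too long.

Then the formyl carbon. I find C1-O8 measuring 1.47 Å, and beside it C7-C1 measuring 2.04 Å. The forecast of 2.05 Å for C1-O8 was 0.58 Å too long.

Lengths alone do not tell me how far a bond has changed, so I ask the bond orders. For the hydrogen transfer: C5-H9 stands at 63% of its change in bond order, and H9-C9 stands at 65% of its change in bond order. I commit to that pair: H9-C9 and C5-H9 are about equally far along at the transition state. For the other pair: C7-C1 stands at 44% of its change in bond order at the transition state, and C1-O8 stands at 27% of its change in bond order. The breaking bonds can be set side by side, because the bond order of C1-O8 at the transition state, 0.82, is larger than that of H9-C9, 0.33. The two bonds that only change their order show C9-O8 with a bond order of 1.22 at the transition state and C7-C5 with a bond order of 1.27.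

How evenly is the change spread over the ring? The bond orders yield a synchronicity of 0.81 at the transition state. And the average: the four forming and breaking bonds have made 50% of their change in bond order on average at the transition state. Where the saddle point stands between the two sides: the blind forecast that the transition state would be central holds: this is a central transition state.

Energies come last. The two sides differ by a reaction energy of -0.9 kcal/mol. The way back has a 53.4 kcal/mol reverse barrier above the separate products. In the forward direction the calculation gives a barrier above the separate reactants that comes to 52.5 kcal/mol. As to that height, the blind forecast of 54.0 kcal/mol for the barrier was 1.5 kcal/mol too high, which counts as a hit.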